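The forecaster's first thought goes to the line we have on the board, `CC[C:1](C(=O)OC)=[N+:5]=[N-:6].c1cc([C:8]#[CH:4])ccn1>>CC[C@:1]1(C(=O)OC)[N:5]=[N:6][CH:4]=[C:8]1c1ccncc1`. As drawn, from left to right, this step is a 1,3-dipolar cycloaddition of a diazo compound to an alkyne. Partner A is `CC[C:1](=[N+:5]=[N-:6])C(=O)OC`, which bears C1, N5 and N6, and partner B is `[CH:4]#[C:8]c1ccncc1`, which bears C4 and C8.

We read the drawing slowly. C1 carries an ethyl group and an ester group and is bonded to N5, which is bonded to N6. C8 carries the pyridine ring, and C4 is the terminal carbon with its hydrogen. Two bonds form, C1-C8 and N6-C4, and a ring of five atoms closes. As drawn, C1-N5 drops to a single bond and C8-C4 becomes a double bond.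

The forecaster reasoned that the ester should make partner A electron-poor. It expected the pyridine ring on C8 to make partner B electron-poor as well and to slow the reaction somewhat. The forecaster concluded that the barrier above the complex should be somewhat elevated. The forecaster argued that the two new bonds should form in one step but unevenly. It reasoned that C1-C8 joins the two more substituted ends and should be the longer bond at the transition state. It expected the bond from N6 to the terminal carbon C4 to be the shorter one. The forecaster concluded that the transition state should be central since both bonds would be partly engaged and the alkyne would have begun to bend.

Now we turn to what the calculation holds. The path has a single stage. At the saddle point the reacting atoms form a ring of five atoms, and the ester stands s-trans, with its carbonyl oxygen on the side of its bond to C1 away from the double bond C1-N5.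

Let us look at the carbon-carbon bond on the board. The optimised structure has C1-C8 at 2.34 Å at the transition state. The forecast of 2.48 Å for C1-C8 came out 0.14 Å too long, which counts as a hit. The path closes with C1-C8 at 1.52 Å at the product end of the path.

We move our finger to the nitrogen-carbon bond. Here we find N6-C4 at 2.09 Å at the transition state. The forecast of 2.22 Å for N6-C4 came out 0.13 Å too long, which counts as a hit. At the other end of the path we have N6-C4 at 1.41 Å at the product end of the path.

How much does it cost to reach that geometry? Unless the sentence names something else, read every energy as electronic energy at ωB97M-V/def2-TZVP on geometries from B3LYP-D3(BJ)/def2-SVP in the gas phase and every barrier as measured from the complex of the two partners. We weigh the cost of distorting each partner against the interaction between them. The electronic distortion energy of partner B at B3LYP-D3(BJ)/def2-SVP in the gas phase, 11.0 kcal/mol, is smaller than that of partner A, 20.2 kcal/mol. The 20.2 kcal/mol of electronic energy to distort partner A, the 11.0 kcal/mol of electronic energy to distort partner B and the electronic interaction energy of -19.0 kcal/mol between them add up to the barrier of 12.2 kcal/mol in electronic energy above the separated molecules at B3LYP-D3(BJ)/def2-SVP in the gas phase. The height we want on the board is a barrier that comes to 24.2 kcal/mol in electronic energy above the complex of the two partners at ωB97M-V/def2-TZVP//B3LYP-D3(BJ)/def2-SVP in the gas phase. The blind forecast of 19.0 kcal/mol for the barrier in electronic energy above the complex of the two partners at ωB97M-V/def2-TZVP//B3LYP-D3(BJ)/def2-SVP in the gas phase came out 5.2 kcal/mol too low. The whole step comes with a reaction energy that comes to -41.6 kcal/mol in electronic energy between the minima at the two ends of the path at ωB97M-V/def2-TZVP//B3LYP-D3(BJ)/def2-SVP in the gas phase.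

How far have the bonds moved at the top of the climb? By bond order is meant the Wiberg bond order in the IAO basis, by charge the IAO charge, at B3LYP-D3(BJ)/def2-SVP. The bonds that the partners bring into the ring show a C1-N5 bond order of 1.25 at the transition state, a C8-C4 bond order of 2.46 and an N5-N6 bond order of 2.26. For the two forming bonds, the bond order of N6-C4 at the transition state, 0.36, is larger than that of C1-C8, 0.25. Between the partners, partner A has given up 0.09 e of charge at the transition state, and partner B has taken up 0.09 e of charge at the transition state. We mark the progress on the board. C1-C8 has covered 26% of the way to its product bond order at the transition state, and N6-C4 has covered 32% of the way to its product bond order. On average the two forming bonds stand at 29% of their change in bond order. The blind forecast that the transition state would be central does not hold: this is an early transition state.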